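Which bonds have to be made and broken in `CCOC(=O)[C:4]#[N+:8][O-:3].CC[C:6]#[C:1]C>>CCOC(=O)[c:4]1[n:8][o:3][c:1](C)[c:6]1CC`, and what sits at each reacting atom? The step drawn here, read from left to right, is a 1,3-dipolar cycloaddition of a nitrile oxide to an alkyne. The bonds to make are C4-C6 and O3-C1, and as drawn no bond has to be broken outright. In the nitrile oxide `CCOC(=O)[C:4]#[N+:8][O-:3]`, C4 is triply bonded to N8, which carries the formal positive charge, and N8 is singly bonded to O3, which carries the formal negative charge. C4 also bears the ethyl ester group. In the alkyne `C[C:1]#[C:6]CC`, C6 and C1 are joined by a triple bond; C6 bears an ethyl group and C1 a methyl group. C4 meets C6 and O3 meets C1, so each end of the nitrile oxide is joined to one alkyne carbon. In `CCOC(=O)[c:4]1[n:8][o:3][c:1](C)[c:6]1CC` the two new bonds close a five-membered isoxazole ring, and the formal charges are gone. C4-N8 and C6-C1 are ring bonds there, no longer triple, and each of C4, C6 and C1 is a ring carbon bearing one substituent. Gas phase, electronic energies, barriers from the separated molecules; the geometries come from B3LYP-D3(BJ)/def2-SVP. Between B3LYP-D3(BJ)/def2-SVP and B3LYP-D3(BJ)/def2-TZVP this step's barrier moves by +2.9 kcal/mol: from 10.2 kcal/mol to 13.1 kcal/mol. That move has a median of +2.8 kcal/mol in its class (138 steps computed alike) and runs from +2.1 kcal/mol to +3.7 kcal/mol in eight of ten: this step lies inside that span. In eight of ten or more of these steps the class's median, added to the barrier at B3LYP-D3(BJ)/def2-SVP, gave the barrier at B3LYP-D3(BJ)/def2-TZVP to within 0.9 kcal/mol: on a next step of the class computed alike allow for that much. Taken as it is, this step's barrier at B3LYP-D3(BJ)/def2-SVP misses the one at B3LYP-D3(BJ)/def2-TZVP by 2.9 kcal/mol; once the median is added the distance is 0.1 kcal/mol (the sum: 13.0 kcal/mol): within the allowance. This step belongs to the 138 steps counted.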